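The methylseleno member: `C=C/[CH:7]=[N+:1](\C)[CH2-:3].C[Se][CH:6]=[CH2:4]>>C=C[C@@H:7]1[N:1](C)[CH2:3][CH2:4][C@@H:6]1[Se]C`

The methoxy member: `C=C/[CH:7]=[N+:1](\C)[CH2-:3].CO[CH:6]=[CH2:4]>>C=C[C@H:7]1[N:1](C)[CH2:3][CH2:4][C@H:6]1OC`

The two reactions shown share their class: either one, taken from left to right as drawn, is a 1,3-dipolar cycloaddition of an azomethine ylide to an alkene.

The single change between the two members is the group on C6 of the alkene: the methylseleno member carries a methylseleno group there, and the methoxy member a methoxy group. The left-hand side of each reaction holds two separate molecules. One is the azomethine ylide, the same in both members, with the atoms C7, N1 and C3 in a row, a double bond C7-N1, a positive formal charge on N1 and a negative formal charge on C3. The other is the alkene, with its double bond C6-C4 and with C4 as a terminal methylene carbon. The right-hand side of each reaction holds one molecule, with a five-membered ring of N1, C3, C4, C6 and C7 and with the formal charges of N1 and C3 gone. Two bonds form, C7-C6 and C3-C4, and they close this ring. C7-N1 drops to a single bond, and C6-C4 drops to a single bond. The varied group stands directly on C6 on both sides, an atom whose bonds change: on an alkene carbon on the left-hand side, on a ring carbon on the right-hand side.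

Structures are not part of the comparison: reactants and products are those of B3LYP-D3(BJ)/def2-SVP, and so are the harmonic frequencies; either member's reaction energy is a difference between the separate, relaxed molecules of the two sides: right-hand side less left-hand side; reaction energies are ranked with their signs, the more negative being the lower, and not ranked at 1.0 kcal/mol or less apart; neither the level nor the medium changes: each number is a reaction energy at B3LYP-D3(BJ)/def2-SVP in the gas phase; each free energy is that of ideal gases at 1 atm and 298.15 K; a product that is one molecule has less free motion than the two reactants had, and only the free energy counts that loss of entropy.

The methylseleno member has a reaction energy of -58.9 kcal/mol in electronic energy, the methoxy member one of -56.1 kcal/mol; the methylseleno member's reaction energy is the lower of the two, by 2.8 kcal/mol.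

The methylseleno member's reaction energy in free energy amounts to -41.0 kcal/mol, the methoxy member's to -38.6 kcal/mol; the methylseleno member's reaction energy is the lower of the two, by 2.4 kcal/mol.

The methoxy member's reaction energy less the methylseleno member's equals the energy of an exchange on paper, in which the methoxy member's reaction runs forwards and the methylseleno member's backwards.

As the kind of energy changes, the methylseleno member's reaction energy shifts by +17.9 kcal/mol, the methoxy member's by +17.5 kcal/mol; the difference was +2.8 kcal/mol and becomes +2.4 kcal/mol: a change of 0.4 kcal/mol.

From 354 reactions of this class 381 pairs were formed and counted: the median sizes are 18.6 kcal/mol for the shift of a reaction energy and 0.5 kcal/mol for the change of a difference; in eight pairs out of ten the change stays at 1.0 kcal/mol or less; a lower member is named in electronic energy in 298 pairs; in free energy that member stays lower in 278, gives way in none, and the call is too close in 20; this pair was itself counted.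

In the case of one more pair from this class, the difference in free energy can be put equal to the one in electronic energy, a rule that is off by 1.0 kcal/mol or less eight times out of ten; the ranking is kept in 278 of 298 ranked pairs; single reaction energies are shifted at least twice as much, 18.6 kcal/mol against 0.5 kcal/mol in the median; the accuracy of the harmonic treatment is not what these counts test.

The rule, applied to this pair, misses by 0.4 kcal/mol, within the 1.0 kcal/mol allowed; and the methylseleno member keeps the lower reaction energy from electronic energy to free energy.

How often such an estimate holds was counted on some computed cases of the class; for further cases it may hold less often.

With the geometries unchanged, a better level, ωB97M-V/def2-TZVP, gives electronic reaction energies of -67.3 kcal/mol for the methylseleno member and -64.8 kcal/mol for the methoxy member.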